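`C/[N:1]=[C:4](\c1cccnc1)[O:2][c:3]1ccccc1`

C3-N1 and C3-O2 are the bonds to be made and broken in `C/[N:1]=[C:4](\c1cccnc1)[O:2][c:3]1ccccc1>>C[N:1]([C:4](c1cccnc1)=[O:2])[c:3]1ccccc1`. The step drawn here, read from left to right, is a Chapman rearrangement. The reactant is an imidate and carries no formal charge. C4 bears three groups: a double bond to N1, a single bond to O2, and a pyridine ring. That ring is attached through a ring carbon separated from the ring nitrogen by one further ring carbon, and it has no other substituent. N1 bears a methyl group in addition to its double bond to C4. O2 links C4 to C3, the ring carbon of an unsubstituted phenyl group. The reacting atoms thus form an open chain, C3, O2, C4, N1, in which O2 and C4 stand between C3 and N1. At C3, the link to the chain changes ends: C3-O2 breaks and C3-N1 forms. Within the chain, O2-C4 rises to a double bond and C4-N1 drops to a single bond. The methyl group stays on N1 and the pyridine ring stays on C4, and neither of their bonds to those atoms is among the bonds that change. The phenyl ring likewise keeps its six carbons as drawn, and the pyridine ring keeps its six ring atoms. What is new in the product, `C[N:1]([C:4](=[O:2])c1cccnc1)[c:3]1ccccc1`, is an amide group with no formal charge: N1 now bears three carbons, namely the methyl carbon, C3 and C4, and O2 is bound to C4 alone. Both barriers count from the reactant at its lowest located minimum, at B3LYP-D3(BJ)/def2-SVP in the gas phase, with geometries and harmonic frequencies of that level; in this class one molecule passes through the saddle point. Vibrations keep half a quantum each even at absolute zero: the zero-point energy; its change on the way to the saddle point goes into the barrier. A correction of -1.6 kcal/mol leads from 40.0 kcal/mol in electronic energy to 38.4 kcal/mol with zero-point energy. 127 reactions counted for the class: a median correction of -1.7 kcal/mol, four in five between -1.9 kcal/mol and -1.4 kcal/mol. A margin of 0.3 kcal/mol around the electronic barrier less 1.7 kcal/mol took in at least four in five of these reactions: keep it for a further reaction. 40.0 kcal/mol less 1.7 kcal/mol leaves 38.3 kcal/mol; computed: 38.4 kcal/mol; the gap, 0.1 kcal/mol, lies inside the margin.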